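`COC[CH2:1][OH:8].Clc1cccc([N:4]=[CH2:7])c1>>COC[CH:1]=[O:8].Clc1cccc([NH:4][CH3:7])c1`

`COC[CH2:1][OH:8].CC(C)C[N:4]=[CH2:7]>>COC[CH:1]=[O:8].CC(C)C[NH:4][CH3:7]`

Read from left to right, both reactions drawn here are of one class: each is an uncatalysed transfer of two hydrogens from an alcohol to an imine.

The single change between the two structures is the group on N4: a 3-chlorophenyl ring in the 3-chlorophenyl member, an isobutyl chain in the isobutyl member. The alcohol, identical in both members, is a two-carbon chain with a methoxy group at one end and a hydroxyl group at the other; its carbon C1 bears O8 and H1, and O8 bears H8. In each imine, a terminal methylene carbon, C7, is double-bonded to N4. Two bonds form, H1-C7 and H8-N4, and two break, H1-C1 and O8-H8. C7-N4 drops to a single bond, and C1-O8 rises to a double bond. The varied group therefore stands directly on a reacting atom, N4, which receives H8. In the 3-chlorophenyl member, N4 is joined to a ring carbon, and the chlorine occupies the meta position relative to N4. In the isobutyl member, N4 is joined to a methylene carbon, which is attached to a carbon bearing two methyl groups. The alcohol gives methoxyacetaldehyde in both members. Each imine gives a secondary amine in which N4 carries the former H8, the varied group and a methyl group made up of C7 and the former H1.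

No structure is optimised anew for either level: the geometries are those of B3LYP-D3(BJ)/def2-SVP; either member's barrier starts from the separated molecules; which barrier is the lower is said only for gaps over 1.0 kcal/mol; the numbers compared are electronic energies in the gas phase. At B3LYP-D3(BJ)/def2-SVP the calculation gives 17.5 kcal/mol for the 3-chlorophenyl member and 20.3 kcal/mol for the isobutyl member; the 3-chlorophenyl member's is the lower by 2.8 kcal/mol. For the 3-chlorophenyl member the barrier at B3LYP-D3(BJ)/def2-TZVP is 23.3 kcal/mol, for the isobutyl member it is 25.7 kcal/mol, a gap of 2.4 kcal/mol with the 3-chlorophenyl member as the lower. The change from B3LYP-D3(BJ)/def2-SVP to B3LYP-D3(BJ)/def2-TZVP moves the 3-chlorophenyl member's barrier by +5.8 kcal/mol and the isobutyl member's by +5.4 kcal/mol; the gap, the isobutyl member's barrier less the 3-chlorophenyl member's, goes from +2.8 kcal/mol to +2.4 kcal/mol: a move of 0.4 kcal/mol. Among 192 counted pairs that 189 reactions of the class form, the same change of level moves a barrier by 5.8 kcal/mol in the median and a pair's gap by 0.3 kcal/mol, sizes without sign; eight of ten gaps move by 0.8 kcal/mol or less; 103 of the pairs have a gap that is called at B3LYP-D3(BJ)/def2-SVP: at B3LYP-D3(BJ)/def2-TZVP the order is kept in 87 of these, turned round in none and too close to call in 16; this pair is one of those counted. With a further pair of the class in view, the gap at B3LYP-D3(BJ)/def2-SVP carries over to B3LYP-D3(BJ)/def2-TZVP as it is, within 0.8 kcal/mol in eight cases of ten; against a gap's 0.3 kcal/mol, a barrier's own median move is 5.8 kcal/mol: twice as much or more; what is counted is what the change of level does to a pair's gap, not the error of either level. Here the gap moves by 0.4 kcal/mol, which is within the allowance of 0.8 kcal/mol; the 3-chlorophenyl member has the lower barrier at B3LYP-D3(BJ)/def2-SVP and at B3LYP-D3(BJ)/def2-TZVP alike: the order holds.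

How often such an estimate holds was counted on some computed cases of the class; for further cases it may hold less often.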